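We begin with what the forecaster could see: two structures, the bonds that change, and nothing of the calculation's numbers. We write the reaction on the board: `c1cc2[c:9](c([C@H](N3CCCCC3)c3ccc(F)cc3)ccc2cn1)[O-:4].c1c(F)ccc(c1)[CH2:1][Br:8]>>C1CN(CCC1)[C@H](c1ccc(F)cc1)c1ccc2c(ccnc2)[c:9]1[O:4][CH2:1]c1ccc(F)cc1.[Br-:8]`. As drawn, the step is a substitution of halide by an aryloxide. Let us call the partner that holds O4 the substrate and the other one the fluorobenzyl bromide. In the substrate, O4 carries the formal negative charge and is bonded to the ring carbon C9. The ring system is a fused pair of six-membered rings with one nitrogen, and the carbon next to C9 bears the stereocentre with its piperidine and fluorophenyl groups. In the fluorobenzyl bromide, C1 is a methylene carbon joined to Br8 and to a ring with fluorine in the para position. The drawing tells us that O4-C1 forms and C1-Br8 breaks, and bromide appears among the products.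

What can one reason from that alone? The forecaster reasoned that the oxide charge spread into the fused ring system. It expected a real central barrier to remain. The forecaster reasoned that the binding of the anion to the bromide would have to be paid back in the barrier. It thought the benzylic carbon should lower that barrier. The ortho substituent should hinder the approach somewhat. The forecaster judged the para fluorine to change little. For the lengths, the forecaster reasoned that release of a stable bromide ion and a strong new carbon-oxygen bond should make the step clearly exothermic. It expected a transition state somewhat early to central. C1-Br8 should be stretched from its normal value, and O4-C1 should stay well above its final length.

Now we open the calculation. The origin of energies and coordinates is the neural network potential OrbMol v2. The scale is gas-phase free energy (298 K and 1 atm, Grimme's treatment of low modes), from the two partners' complex, where nothing else is named. For this displacement we read a 16.0 kcal/mol barrier. The blind forecast of 11.0 kcal/mol for the barrier was 5.0 kcal/mol too low. The path began from one starting conformer.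

We turn from energy to structure. Charges and Wiberg bond orders are from GFN2-xTB. Which way does charge move between the two partners? The substrate has given up charge at the saddle point, and the fluorobenzyl bromide has taken up charge at the transition state. What about the bonds themselves? At the transition state we find O4-C1 with a bond order of 0.29 at the transition state beside C1-Br8 with a bond order of 0.48. The bond that joins O4 to the ring belongs on the board too, and the same picture has O4-C9 with a bond order of 1.31. The three reacting atoms there form an angle O4-C1-Br8 of 167° at the saddle point.

Now for the distances, beginning with the bond that breaks. In the reactant we read a C1-Br8 distance of 1.97 Å at the path's start, and the saddle point has C1-Br8 measuring 2.45 Å in the transition state. The guess of 2.33 Å for C1-Br8 ended up 0.12 Å too short. The forming bond remains. In the product we read an O4-C1 distance of 1.45 Å at the end of the path, and the saddle point has O4-C1 of length 2.05 Å at the transition state. The forecast of 2.03 Å for O4-C1 proved 0.02 Å too short. The potential was built to copy ωB97M-V in def2-TZVPD.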